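What happens in this step, and how far does its barrier depend on the calculation behind it?

The groups at the reacting atoms can be read straight off the reaction as drawn: `C[C:2](=[O:9])[N-:4][N+:8]#[C:3]c1cccc(C(F)(F)F)c1>>C[c:2]1[o:9][c:3](-c2cccc(C(F)(F)F)c2)[n:8][n:4]1`. As drawn, from left to right, this step is a ring closure of an N-acyl nitrile imine to a 1,3,4-oxadiazole.

Take the reactant along its chain. O9 is joined to C2 by a double bond, and C2 also carries a methyl group, which makes C2 the carbonyl carbon of an acetyl group. The third bond of C2 goes to N4, which bears the formal negative charge and no hydrogen. N4 is bonded to N8, which bears the formal positive charge. N8 is joined to C3 by a triple bond. The one substituent on C3 is a phenyl ring, and that ring has a trifluoromethyl group in the meta position.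

The two ends of this chain are O9 and C3, and these are the atoms that have to meet. One bond forms, C3-O9, and no bond breaks. The other three changes are changes of bond order. With the new ring drawn in alternating bonds, C2-O9 drops to a single bond, N4-C2 rises to a double bond, and C3-N8 goes from a triple bond to a double bond.

The product holds a new five-membered ring made of two carbons, two nitrogens and one oxygen, and it carries no formal charges. In that ring, C2 keeps its methyl group and C3 keeps its aryl ring.

Both barriers are electronic energies in the gas phase, counted from the reactant at its lowest located minimum, on geometries from B3LYP-D3(BJ)/def2-SVP. 6.0 kcal/mol at B3LYP-D3(BJ)/def2-SVP, 5.8 kcal/mol at B3LYP-D3(BJ)/def2-TZVP: this step's barrier moves by -0.2 kcal/mol between the two. Of its class 97 steps are computed alike: for them that move has a median of -0.2 kcal/mol, and eight of ten lie between -0.9 kcal/mol and -0.1 kcal/mol: this step lies inside that span. A small median move, -0.2 kcal/mol: what counts on a next step of this class computed alike is the allowance, 0.7 kcal/mol around the barrier at B3LYP-D3(BJ)/def2-SVP with the median added: it held in eight of ten or more of these steps. On this step itself 6.0 kcal/mol with the median added gives 5.8 kcal/mol, 0.0 kcal/mol from the 5.8 kcal/mol at B3LYP-D3(BJ)/def2-TZVP: within that allowance; taken as it is, the barrier at B3LYP-D3(BJ)/def2-SVP misses that at B3LYP-D3(BJ)/def2-TZVP by 0.2 kcal/mol; this step is itself among the 97 steps counted.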